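The question is how the two orientations in which `C1CC1[C:3]#[N+:4][O-:6]` can add across the double bond of `N#C/[CH:9]=[CH:8]/Cl` compare, from the bonds that change through the barriers to the products.

Two bonds have to form, one at C3 and one at O6, and their partners are C8 and C9. No bond breaks outright. C3-N4 drops from the triple bond as drawn to a double bond. C8-C9 drops to a single bond. As drawn, N4 carries a formal positive charge and O6 a formal negative one, and in the products both charges are gone. The cyclopropyl group stands on C3, the cyano group on C9 and the chlorine atom on C8, and no bond to any of these three changes. C3 and O6 are different atoms, and so are the two ends of the double bond, which carry different groups. Two pairings are open.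

On the path named cyano-bearing carbon at oxygen, C3-C8 and O6-C9 form: `C1CC1[C:3]#[N+:4][O-:6].N#C/[CH:9]=[CH:8]/Cl>>N#C[C@H:9]1[O:6][N:4]=[C:3](C2CC2)[C@@H:8]1Cl`. Its product, `N#C[C@H:9]1[O:6][N:4]=[C:3](C2CC2)[C@@H:8]1Cl`, has the chlorine-bearing carbon joined to C3 and the cyano-bearing carbon joined to O6. On the path named cyano-bearing carbon at carbon, C3-C9 and O6-C8 form: `C1CC1[C:3]#[N+:4][O-:6].N#C/[CH:9]=[CH:8]/Cl>>N#C[C@H:9]1[C:3](C2CC2)=[N:4][O:6][C@@H:8]1Cl`. Its product, `N#C[C@H:9]1[C:3](C2CC2)=[N:4][O:6][C@@H:8]1Cl`, has the cyano-bearing carbon joined to C3 and the chlorine-bearing carbon joined to O6. Each product holds a five-membered ring made of O6, N4, C3, C8 and C9.

That leaves several questions. How far have the new bonds come at each transition state? How high is each barrier, and which path has the lower one? How evenly do the two new bonds grow? How do the two products compare in reaction energy?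

At both transition states the reacting atoms form a ring of five atoms. For the progress of each bond, by bond order is meant the Wiberg bond order in the IAO basis, at B3LYP-D3(BJ)/def2-SVP. Take the path with the cyano-bearing carbon at oxygen. C3-C8 has covered 36% of the way to its product bond order at the transition state of the cyano-bearing carbon at oxygen path, and O6-C9 has covered 23% of the way to its product bond order. The same question goes to the path with the cyano-bearing carbon at carbon, where the pairing is the other one. C3-C9 has covered 31% of the way to its product bond order at the transition state of the cyano-bearing carbon at carbon path, and O6-C8 has covered 27% of the way to its product bond order.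

How high is each barrier? Here unless something else is named, an energy here is an electronic energy at ωB97M-V/def2-TZVP on geometries from B3LYP-D3(BJ)/def2-SVP in the gas phase, and a barrier is counted from the separated molecules. In the calculation, going from the cyano-bearing carbon at oxygen path to the cyano-bearing carbon at carbon path lowers the barrier in electronic energy above the separated molecules at ωB97M-V/def2-TZVP//B3LYP-D3(BJ)/def2-SVP in the gas phase by 1.9 kcal/mol, from 13.1 kcal/mol to 11.2 kcal/mol. On these two barriers, the cyano-bearing carbon at carbon path is favoured over the cyano-bearing carbon at oxygen path, of the paths computed.

What sets the two transition states apart? Begin with where they stand on their paths: the transition state is early in both paths. Setting the two saddle points side by side, the mean share of their change in bond order that the two forming bonds have made at the transition state of the cyano-bearing carbon at oxygen path, 29%, and that at the transition state of the cyano-bearing carbon at carbon path, 29%, are about the same.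

How evenly is that progress shared between the two new bonds on each path? The measure for this is the synchronicity. The synchronicity at the transition state of the cyano-bearing carbon at carbon path, 0.92, is larger than that at the transition state of the cyano-bearing carbon at oxygen path, 0.78.

Now the end of each path, the two five-membered rings drawn above. The reaction energy in electronic energy between the separate, relaxed molecules of the two sides at ωB97M-V/def2-TZVP//B3LYP-D3(BJ)/def2-SVP in the gas phase on the cyano-bearing carbon at oxygen path, -44.0 kcal/mol, is higher than that on the cyano-bearing carbon at carbon path, -48.3 kcal/mol.

One question remains: what do the two barriers look like on the level that supplied the geometries? The barrier in electronic energy above the separated molecules at B3LYP-D3(BJ)/def2-SVP in the gas phase on the cyano-bearing carbon at oxygen path, 8.2 kcal/mol, and that on the cyano-bearing carbon at carbon path, 8.0 kcal/mol, are about the same.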